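Start with what sits on the reacting carbons. The ring partner is `O=c1[cH:9][cH:7][cH:5][cH:2]o1`, a six-membered ring that holds one oxygen and one carbonyl carbon. C2 is bonded to the ring oxygen, C9 is bonded to the carbonyl carbon, and C5 and C7 lie between them. The other partner is `C[C:1](C)=[CH:3]C#N`. Its C1 carries two methyl groups, and its C3 carries one hydrogen and the cyano group. With labels the whole step is `O=c1o[cH:2][cH:5][cH:7][cH:9]1.C[C:1](C)=[CH:3]C#N>>C[C:1]1(C)[C@H:2]2OC(=O)[C@H:9]([CH:7]=[CH:5]2)[C@@H:3]1C#N`.

Two new bonds are needed. C9-C3 forms, and C2-C1 forms. In the ring, C9-C7 drops to a single bond, C5-C2 drops to a single bond, and C7-C5 rises to a double bond. In the alkene, C3-C1 drops to a single bond. The product `C[C:1]1(C)[C@@H:2]2[CH:5]=[CH:7][C@@H:9](C(=O)O2)[C@@H:3]1C#N` is bicyclic, with the ester unit as one bridge, and C1 ends up with four carbon neighbours.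

From the structures one would expect a ring closure through one transition state, with both bonds made in a single event. The forecaster mistook C2, next to the ring oxygen, for the richer end of the four-carbon unit; the richer end is in fact C9. It reasoned that C1, remote from the cyano group, should be the carbon most open to attack, so that, on its mistaken view of C2, electronic effects alone would let C2-C1 go ahead. The forecaster judged that the two methyl groups on C1 would make that carbon hard to reach, so it expected C9-C3 to change before C2-C1. The forecaster thought the ring would be a reluctant partner, that one cyano group would help the alkene only so much, and that the climb should therefore be a demanding one for this kind of ring closure. It expected a transition state midway between the two ends.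

Two conventions are needed for the path. For the energies, unless something else is named, an energy here is an electronic energy at B3LYP-D3(BJ)/def2-SVP in the gas phase, and a barrier is counted from the complex of the two partners. For the bonds, charges are IAO charges and bond orders are Wiberg bond orders in the IAO basis.

The thing to watch on the climb is the pair of gaps between the two partners. The calculation gives a point on the way up: 25% into the stretch of the path in which the bonds change, the electronic energy at B3LYP-D3(BJ)/def2-SVP in the gas phase stands at 24.9 kcal/mol above the complex of the two partners; C9-C3 is 2.49 Å long (bond order 0.13), C2-C1 is 2.35 Å long (0.17).

Next, look at the same two contacts close to the top of the profile. There the calculation gives: 49% into that stretch the energy stands at 30.5 kcal/mol; C9-C3 is 2.27 Å long (bond order 0.36), C2-C1 is 2.08 Å long (0.46).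

Where is the top itself? According to the calculation, the transition state lies at 47% of the stretch of the path in which the bonds change. On that question, the blind forecast that the transition state would be central holds: judged by how far the bond changes have come, the transition state is central.

How high is it? The calculation gives a barrier of 30.6 kcal/mol in electronic energy above the complex of the two partners at B3LYP-D3(BJ)/def2-SVP in the gas phase. On the same geometries the calculation also gives a barrier of 32.3 kcal/mol in electronic energy above the complex of the two partners at ωB97M-V/def2-TZVP//B3LYP-D3(BJ)/def2-SVP in the gas phase. On the height, the blind forecast of 25.0 kcal/mol for the barrier in electronic energy above the complex of the two partners at B3LYP-D3(BJ)/def2-SVP in the gas phase came out 5.6 kcal/mol too low.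

Does the path show any pause between the two bond formations? On its shape, the blind forecast that the path would run in one stage holds: along the path the bonds change in one stage.

That leaves the two new bonds against each other. On the sequence, the forecast that C9-C3 would change before C2-C1 along the path has the numbers leaning against it: they put C2-C1 ahead, though not by enough on every measure for a firm call.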